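Start with what sits on and next to the reacting atoms in `C[Si:4](C)(C)[CH2:1][C:7](c1ccccc1F)=[O:6]>>C[Si:4](C)(C)[O:6][C:7](c1ccccc1F)=[CH2:1]`. Si4 carries three methyl groups, and you find all three still on it at the right of the arrow. C7 is a carbonyl carbon, and its substituent is a phenyl ring with a fluorine on the ring carbon next to the point of attachment. Between Si4 and C7 stands C1, a methylene carbon with two hydrogens. O6 is the carbonyl oxygen, and on the left it is bonded to C7 alone.

The step drawn here, read from left to right, is a 1,3-shift of a silyl group from carbon to oxygen.

What do you have on the left, then? A ketone, with a trimethylsilyl group on the carbon next to its carbonyl group. And on the right? A silyl enol ether, with the same atoms in a new arrangement: reactant and product are isomers.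

Which bonds change? Si4-O6 forms. Si4-C1 breaks. C1-C7 rises to a double bond. C7-O6 drops to a single bond. Count them: one bond forms, one bond breaks, and two bonds change their order.

Now follow each reacting atom across the arrow. Where does silicon go? From C1 to O6, and it has four bonds on each side: three to its methyl groups and one to the atom that holds it. What becomes of C1? It ends as a methylene end, with its two hydrogens still in place and C7 as its one neighbour among the heavier atoms. And O6? It starts as the carbonyl oxygen and ends as the oxygen that links C7 to Si4. C7 keeps the same three neighbours on both sides: C1, O6 and the fluorinated ring. The fluorine stays on its ring carbon, and each hydrogen stays on its own atom.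

Energies are electronic, at B3LYP-D3(BJ)/def2-SVP in the gas phase, counted from the minimum at the reactant end of the path; how far a bond has come means the share made of its change in Wiberg bond order between the path's two ends. The step has a barrier of 34.9 kcal/mol and a reaction energy of -5.8 kcal/mol. At the saddle point Si4-O6 measures 1.98 Å (bond order 0.40) and Si4-C1 measures 2.29 Å (bond order 0.36). At the saddle point the two forming and breaking bonds have come 54% of their way on the mean; its class, 56 steps computed alike, has a median of 54%, with eight of ten from 52% to 55%: this step lies at that median. These steps split at their median reaction energy, -7.7 kcal/mol: the more downhill half has its saddle points at a median of 54%, the other half at 54%: within a point of each other: in this class the two halves do not part; this step is of the less downhill half. Beside two other classes computed alike, from the most downhill on, each with its median reaction energy and the median of how far the bonds have come at its saddle points: a 1,3-dipolar cycloaddition of an azimine to an alkyne, 298 steps: -50.3 kcal/mol, 30%; this step's class, 56 steps: -7.7 kcal/mol, 54%; a loss of carbon monoxide from a furan-2,3-dione to an alpha-oxoketene, 294 steps: +19.0 kcal/mol, 68%. Eight of ten or more of the steps of this step's class keep within 2 points of its median; allow for as much on a next step of the class.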